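What happens to the bonds in the step `N[C:9]1([N:1]=[C:3]=O)C[CH2:7]1>>N[C:9]1=[N:1][C:3](=O)[CH2:7]C1`, and how high is its barrier? C7-C3 forms as a new bond and C9-C7 breaks, while C9-N1 rises to a double bond and N1-C3 drops to a single bond in the same step. A class means here the same pattern of bonds that form, break or change their order, between the same elements; its members are steps of two public data sets, computed anew.

The reactant `N[C:9]1([N:1]=[C:3]=O)C[CH2:7]1` is a cyclopropane, a three-membered ring of the carbon atoms C9 and C7 and an unlabelled methylene carbon. C9 has four bonds to heavy atoms: to C7, to the unlabelled ring carbon, to the nitrogen of an amino group, and to N1. C7 is a methylene carbon with two hydrogens, bonded to C9 and to the unlabelled ring carbon. N1 is the nitrogen of an isocyanate group, doubly bonded to C3, and C3 is doubly bonded to an oxygen atom and carries no hydrogen. In the reactant, C7 and C3 lie three bonds apart, by way of C9 and N1. In the calculation, the reacting atoms C9, N1, C3 and C7 form a ring of four atoms at the saddle point.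

The product `N[C:9]1=[N:1][C:3](=O)[CH2:7]C1` holds a new five-membered ring, made up of C9, N1, C3, C7 and the unlabelled methylene carbon. C9 now bears the amino group and a double bond to N1, and C3 is now a carbonyl carbon bonded to N1 and C7.

The geometries come from B3LYP-D3(BJ)/def2-SVP; the barriers, electronic energies in the gas phase, count from the minimum at the reactant end of the path. At B3LYP/def2-SVP this step's barrier is 35.9 kcal/mol, at B3LYP-D3(BJ)/def2-SVP 35.3 kcal/mol: a move by -0.6 kcal/mol. Of its class 135 steps are computed alike: for them that move has a median of -0.6 kcal/mol, and eight of ten lie between -1.4 kcal/mol and +0.3 kcal/mol: this step lies inside that span. In eight of ten or more of these steps the class's median, added to the barrier at B3LYP/def2-SVP, gave the barrier at B3LYP-D3(BJ)/def2-SVP to within 0.9 kcal/mol: on a next step of the class computed alike allow for that much. For this step the sum is 35.3 kcal/mol and the barrier at B3LYP-D3(BJ)/def2-SVP 35.3 kcal/mol: 0.0 kcal/mol apart, within the allowance; with nothing added the two barriers lie 0.6 kcal/mol apart; this step is itself among the 135 steps counted.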